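I begin with the groups on the reacting atoms. One reaction is `C1COC([C:8]#[N+:9][S-:2])O1.C/[N:1]=[CH:5]/CC(F)(F)F>>C[N:1]1[C:8](C2OCCO2)=[N:9][S:2][C@H:5]1CC(F)(F)F`. The other is `COC[C:8]#[N+:9][S-:2].C/[N:1]=[CH:5]/CC(F)(F)F>>COC[C:8]1=[N:9][S:2][C@H:5](CC(F)(F)F)[N:1]1C`. The partner `C/[N:1]=[CH:5]/CC(F)(F)F` is the same in both. N1 carries a methyl group. C5 carries a hydrogen and a methylene that bears a trifluoromethyl group. The other partner is a chain of three atoms: C8 is triple-bonded to N9, N9 is joined to S2, N9 has a formal positive charge and S2 a formal negative one.

Two bonds form, C8-N1 and S2-C5. N1-C5 drops to a single bond. In the product C8-N9 is drawn as a double bond. The product holds a five-membered ring of sulfur, two nitrogens and two carbons.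

One thing differs between the reactions: the group on C8. In one member it is 1,3-dioxolan-2-yl, a five-membered ring whose attached carbon bears two oxygens. In the other it is methoxymethyl, whose attached carbon bears one oxygen and two hydrogens. So the varied group sits right on a reacting atom: C8 is one end of the new bond C8-N1. At the other new bond, S2-C5, the end S2 stands two bonds from C8, through N9.

What does the swap do to the barrier? In which direction, and by how much? I need energies now. Energies are given in electronic energy at ωB97M-V/def2-TZVP//B3LYP-D3(BJ)/def2-SVP in the gas phase and a barrier is counted from the separated molecules, unless something else is named. With the group on C8 swapped, going from the 1,3-dioxolan-2-yl member to the methoxymethyl member raises the barrier in electronic energy above the separated molecules at ωB97M-V/def2-TZVP//B3LYP-D3(BJ)/def2-SVP in the gas phase by 3.8 kcal/mol, from -1.8 kcal/mol to 2.0 kcal/mol.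

Now I put the two saddle points side by side. The bond orders are of Wiberg's kind, in the IAO basis and the charges are IAO charges, at B3LYP-D3(BJ)/def2-SVP. Where do they sit on the path? The transition state is early in both members.

I take C8-N1 next, the bond with the varied group at its end. How far has it come in each member? Then S2-C5: how far has that one come? And what charge sits on C8, on S2, on N1 and on C5? The two members are about the same in the mean share of their change in bond order that the two forming bonds have made, the charge on C8, the charge on S2, the charge on N1 and the charge on C5, all at the transition state.

One question remains at the saddle point. How evenly do the two new bonds change? The synchronicity at the transition state of the methoxymethyl member, 0.81, is larger than that at the transition state of the 1,3-dioxolan-2-yl member, 0.74.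

Then I go to the end of the step. The products are `CN1C(C2OCCO2)=NS[C@H]1CC(F)(F)F` and `COCC1=NS[C@H](CC(F)(F)F)N1C`. The reaction energy in electronic energy between the separate, relaxed molecules of the two sides at ωB97M-V/def2-TZVP//B3LYP-D3(BJ)/def2-SVP in the gas phase for the 1,3-dioxolan-2-yl member, -49.9 kcal/mol, is lower than that for the methoxymethyl member, -48.3 kcal/mol.

I take one more look at the barriers, this time with the energies from the geometry optimisation itself. The barrier in electronic energy above the separated molecules at B3LYP-D3(BJ)/def2-SVP in the gas phase for the 1,3-dioxolan-2-yl member, -8.0 kcal/mol, is lower than that for the methoxymethyl member, -3.6 kcal/mol.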